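A: The bonds first, on this cobalt complex: `[CoH:6]<-1(<-[CH2:4]=[CH:5]1[C@]1(C)C[C@@H]([C@@H]2[C@@H]([C@H]1C(=C)CO)OC([C@H]2C)=O)O)(<-[C-]#[O+])(<-[P:3](c1ccccc1)(c1ccccc1)c1ccccc1)<-[C-:2]#[O+]>>[Co:6]([CH2:4][CH2:5][C@@]1(C[C@H](O)[C@@H]2[C@@H]([C@H]1C(=C)CO)OC([C@H]2C)=O)C)(<-[P:3](c1ccccc1)(c1ccccc1)c1ccccc1)(<-[C-:2]#[O+])<-[C-]#[O+]`

B: C5-H6 forms, and Co6-H6 and Co6-C5 pass into an agostic contact. Though it is not drawn, at the end H6 and C5 are still held by Co6, an agostic contact.

A: What sits on the metal?

B: In the starting complex Co6 bears triphenylphosphine and two carbon monoxide ligands. Co6 also carries hydride H6 and the terminal alkene C4-C5, and C5 sits on the quaternary ring carbon of a carbocycle fused to a lactone.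

A: What kind of step is this?

B: In kind, the step is an insertion of an alkene into a cobalt-hydrogen bond that gives the linear alkyl. At the start the alkene is already lined up with the bond from Co6 to H6. This is a single step of the cycle, from a complex treated as formed. On Co6, P3 starts opposite H6, and at the end it still stands opposite H6.

A: How were the points obtained?

B: Behind energies and geometries stands a neural network potential named OrbMol v2; OrbMol v2 approximates ωB97M-V/def2-TZVPD, and a small network trained at this level on similar steps corrected energies and geometries alike. All three points were treated as singlets.

A: What did the forecaster reason?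

B: The forecaster had the drawing, the kind of step, the method and a note on the starting form, but no number. The forecaster pictured a crowded, electron-rich cobalt centre needing little reorganisation, with H6 merely sliding onto the substituted carbon C5 while C4 stayed on the metal. It reasoned that hydride migration on cobalt was usually easy and that the phosphine weakened and polarised Co6-H6. It weighed against this the hindered delivery to C5, the press of the phosphine on the lactone framework and the back-donation to the alkene that had to be given up, and it settled on a moderate barrier. It judged the product a primary alkyl with an open site, perhaps helped by an agostic contact from the new C5-H6 bond, and it expected only a modest release of energy. It also expected a slightly early, strongly hydride-bridged saddle point, with Co6-H6 stretched only a little and C5-H6 still long.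

A: What did the calculation give?

B: The scale is gas-phase electronic energy, from the starting minimum. It gives a climb of 2.4 kcal/mol to the saddle point. The barrier rests on a single starting conformer. The end lies 2.3 kcal/mol below the start.

A: How did the energy forecasts fare?

B: On the barrier the forecaster said 9.0 kcal/mol, which is 6.6 kcal/mol too high. The guess of -5.0 kcal/mol for the end minus the start proved 2.7 kcal/mol too low. One barrier of the step, forward or back, lies near the method's error. Zero-point energy is missing from the electronic energies, and a hydrogen moves in this step.

A: What do the moving atoms do?

B: C5-H6 passes from 1.65 Å at the transition state to 1.22 Å after the step. For C5-H6 at the saddle the guess was 1.70 Å, 0.05 Å too long. At the transition state Co6-H6 comes to 1.49 Å; it is 1.47 Å before the step and 1.63 Å after the step. For Co6-H6 at the saddle the forecast was 1.56 Å, 0.07 Å too long. Co6-C5 moves from 2.24 Å through 2.15 Å at the saddle to 2.16 Å. C5-C4 moves from 1.37 Å through 1.40 Å in the transition structure to 1.47 Å.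

A: And the rest of the cobalt shell?

B: At the transition state Co6-C4 is 2.07 Å, after the step 1.97 Å. Co6-P3 moves from 2.21 Å through 2.18 Å in the transition structure to 2.14 Å. Before the step Co6-C2 is 1.77 Å, at the saddle point 1.80 Å, after the step 1.82 Å. The angle C4-Co6-H6 measures 88° in the transition state.

A: What stayed untried?

B: One arrangement of the ligands was computed. No other reactive group of the molecule was examined. Which carbon ends on cobalt was set by the drawing and not found by the calculation.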